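What does this azide and alkyne step look like, and how far apart do two kinds of calculation put its barrier?

Let us read the drawing before anything else: `N#CC[N:2]=[N+:3]=[N-:1].c1csc([C:4]#[CH:8])c1>>N#CC[n:2]1[n:3][n:1][cH:8][c:4]1-c1cccs1`. The step drawn here, read from left to right, is a 1,3-dipolar cycloaddition of an azide to an alkyne.

The azide is a chain of three nitrogens, with N3 in the middle and N2 and N1 at the ends. As drawn, N3 carries a formal plus charge and N1 a formal minus charge, and double bonds link N2 to N3 and N3 to N1. N2 is the one nitrogen with a substituent: it bears a methylene group, and that methylene carbon bears a cyano group. N1 is bonded to N3 alone.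

The alkyne has its triple bond between C4 and C8. C8 bears a hydrogen. C4 bears a thiophene ring, attached through the ring carbon next to sulfur.

Two bonds form between the molecules. N2-C4 joins the substituted nitrogen to the carbon that bears the thiophene ring, and N1-C8 joins the bare end nitrogen to the carbon that bears the hydrogen. At the saddle point, the reacting atoms form a ring of five atoms.

The product is new in its five-membered ring of three nitrogens and two carbons, closed by those two bonds. In that ring, N2 bears the cyanomethyl group, C4 the thiophene ring and C8 its hydrogen, while N3 and N1 bear no substituent. The product is drawn with no formal charges.

On geometries from B3LYP-D3(BJ)/def2-SVP throughout: electronic energies in the gas phase, with barriers from the separated molecules. From B3LYP-D3(BJ)/def2-SVP to ωB97M-V/def2-TZVP this step's barrier goes from 11.8 kcal/mol to 18.0 kcal/mol: by +6.2 kcal/mol. In its class, 131 steps computed alike, the same change comes to +5.8 kcal/mol in the median and to between +5.1 kcal/mol and +6.7 kcal/mol in eight of ten: this step lies inside that span. The barrier at B3LYP-D3(BJ)/def2-SVP with the class's median added came within 0.9 kcal/mol of the barrier at ωB97M-V/def2-TZVP in eight of ten or more of these steps: allow for as much on a next step of the class. This step's own sum, 17.6 kcal/mol, misses its barrier at ωB97M-V/def2-TZVP by 0.4 kcal/mol: within the allowance; without the median added the miss is 6.2 kcal/mol; this step is one of the 131 steps counted.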